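Which barrier belongs to each of the four ways this fluorinated diene can add to this aldehyde, and what tells their transition states apart?

Let's begin with what the drawing gives us, before any calculation. The diene is `F/[CH:4]=[CH:1]/[CH:2]=[CH2:3]`. Its two ends are quite unlike each other: C4 carries the fluorine and is joined to C1, while C3 is a bare methylene end joined to C2. The aldehyde is `N#Cc1cccc([CH:8]=[O:6])c1`. Its reacting atoms are the carbonyl carbon C8 and the oxygen O6, and C8 also carries a hydrogen and the benzene ring with the cyano group.

Now the fork. Either end of the diene can meet either end of the carbonyl group. One orientation, the ortho one, is drawn `F/[CH:4]=[CH:1]/[CH:2]=[CH2:3].N#Cc1cccc([CH:8]=[O:6])c1>>N#Cc1cccc([C@H:8]2[C@H:4](F)[CH:1]=[CH:2][CH2:3][O:6]2)c1`: C4-C8 and C3-O6 form, which puts the fluorine-bearing carbon next to the carbon with the aryl group. The other, the meta one, is drawn `F/[CH:4]=[CH:1]/[CH:2]=[CH2:3].N#Cc1cccc([CH:8]=[O:6])c1>>N#Cc1cccc([C@H:8]2[CH2:3][CH:2]=[CH:1][C@H:4](F)[O:6]2)c1`: C3-C8 and C4-O6 form, which puts the fluorine-bearing carbon next to the ring oxygen. Each orientation comes in an exo and an endo form, with the same bonds, and that makes four paths. On all four the reacting atoms form a ring of six atoms at the transition state. In every case C8-O6, C1-C4 and C2-C3 drop to single bonds and C1-C2 rises to a double bond.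

From the structures alone the forecaster reasoned that the cyano group would pull electron density from the aldehyde and leave C8 strongly electrophilic. It reasoned that fluorine would donate through its lone pairs and raise the electron density most at C3. The forecaster expected that C3 would pair with C8 and C4 with O6, and that both meta paths would lie below both ortho paths. The forecaster judged that the aryl group would gain little over the diene and that exo meta would lie slightly below endo meta. The forecaster thought that fluorine beside the aryl group would be the main issue on the ortho paths, and that exo would keep the two further apart than endo. It expected that exo ortho would lie below endo ortho.

Here the level is ωB97M-V/def2-TZVP//B3LYP-D3(BJ)/def2-SVP in the gas phase, energies are told in electronic energy and a barrier is measured from the separated molecules, save where something else is named. The blind forecast that the barriers would rise in the order the exo meta path, the endo meta path, the exo ortho path and the endo ortho path does not hold: in rising order of the barrier in electronic energy above the separated molecules at ωB97M-V/def2-TZVP//B3LYP-D3(BJ)/def2-SVP in the gas phase: the endo meta path, 20.6 kcal/mol; the exo meta path, 22.6 kcal/mol; the endo ortho path, 24.3 kcal/mol; the exo ortho path, 26.7 kcal/mol.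

Take the two meta paths: the barrier in electronic energy above the separated molecules at ωB97M-V/def2-TZVP//B3LYP-D3(BJ)/def2-SVP in the gas phase of the endo meta path lies 2.0 kcal/mol below that of the exo meta path, and the endo meta path is favoured over the exo meta path, of the paths computed. Keeping endo and crossing the fork, the barrier in electronic energy above the separated molecules at ωB97M-V/def2-TZVP//B3LYP-D3(BJ)/def2-SVP in the gas phase of the endo ortho path lies 3.7 kcal/mol above that of the endo meta path. The four barriers span a range of 6.1 kcal/mol between the lowest and the highest value of the barrier in electronic energy above the separated molecules at ωB97M-V/def2-TZVP//B3LYP-D3(BJ)/def2-SVP in the gas phase in the series.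

How far along is each transition state? Bond orders are Wiberg bond orders in the IAO basis and charges are IAO charges, at B3LYP-D3(BJ)/def2-SVP. Start with the meta pair. The two forming bonds have made 39% of their change in bond order on average at the transition state of the exo meta path, and the transition state of the exo meta path is early. The two forming bonds have made 40% of their change in bond order on average at the transition state of the endo meta path, and the transition state of the endo meta path is central. Then the ortho pair. The two forming bonds have made 43% of their change in bond order on average at the transition state of the endo ortho path, and the transition state of the endo ortho path is central. The two forming bonds have made 43% of their change in bond order on average at the transition state of the exo ortho path, and the transition state of the exo ortho path is central.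

Do the two forming bonds keep pace with each other? In rising order of the synchronicity at the transition state: the endo meta path, 0.88, and the exo meta path, 0.89, about the same; the exo ortho path, 0.98, and the endo ortho path, 1.00, about the same. On the ortho side, at the transition state of the endo ortho path, C3-O6 and C4-C8 are about equally far along, and at the transition state of the exo ortho path, C3-O6 and C4-C8 are about equally far along.

Next, look at the charges on the reacting atoms. The calculation puts -0.30 e on C3 at the transition state of the exo meta path, 0.31 e on C4 and -0.45 e on O6. Set beside these are -0.12 e on C3 at the transition state of the exo ortho path, 0.14 e on C4 and -0.42 e on O6.

Now the products. In rising order of the reaction energy in electronic energy between the separate, relaxed molecules of the two sides at ωB97M-V/def2-TZVP//B3LYP-D3(BJ)/def2-SVP in the gas phase: the exo meta path, -34.2 kcal/mol; the endo meta path, -30.1 kcal/mol; the exo ortho path, -26.0 kcal/mol, and the endo ortho path, -25.2 kcal/mol, about the same.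

Does the reaction energy go along with the barrier here?

Among the four paths, in four of the five pairs that differ in both, the lower barrier in electronic energy above the separated molecules at ωB97M-V/def2-TZVP//B3LYP-D3(BJ)/def2-SVP in the gas phase goes with the lower reaction energy between the separate, relaxed molecules of the two sides, in the other one with the higher; in one further pair the barrier differs though the reaction energy does not.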